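What can be read off the drawings before any number is asked for? The diene is `Cl[C:9]1=[CH:4][CH:1]=[CH:5]C1`, a five-membered ring with one methylene group. Its chlorine stands on C9, one terminus of the diene unit; the other terminus, C5, carries only hydrogen, and C4 and C1 lie between them. The partner is `N#C[CH:6]=[CH2:7]`: the cyano group stands on C6, and C7 is a plain methylene end.

Which bonds have to change? In each of the four paths two bonds form, the reacting atoms form a ring of six atoms at the transition state, and C4-C1 rises to a double bond, while C9-C4, C1-C5 and C6-C7 drop to single bonds. The fork lies in the pairing of the termini. In the two meta paths C9-C7 forms and C5-C6 forms. In the two ortho paths C9-C6 forms and C5-C7 forms, and the carbon with chlorine ends up bonded to the carbon with the cyano group. Each pairing comes in an endo and an exo shape. The exo meta path gives `N#C[C@@H]1C[C@@]2(Cl)C=C[C@@H]1C2`, the endo ortho path `N#C[C@H]1C[C@H]2C=C[C@]1(Cl)C2`, the endo meta path `N#C[C@@H]1C[C@]2(Cl)C=C[C@H]1C2` and the exo ortho path `N#C[C@@H]1C[C@H]2C=C[C@]1(Cl)C2`.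

What would one expect from the structures alone? The forecaster reasoned that the lone pairs of chlorine would feed the diene and enlarge its filled frontier orbital at the distant terminus. It reasoned that the cyano group would leave the unsubstituted end of the alkene as the electrophilic centre. Pairing these two centres should give the best orbital match, so the forecaster expected that both ortho paths would have barriers below both meta paths. The forecaster thought that a cyano group placed endo would stabilise the transition state, and it thought that this effect should be smaller than the regiochemical one. The endo ortho barrier was thus expected to be the smallest and the exo meta barrier the greatest.

An energy is needed now, and its convention has to be fixed: what follows is electronic energy at ωB97M-V/def2-TZVP on geometries from B3LYP-D3(BJ)/def2-SVP in the gas phase wherever nothing else is named, with each barrier counted from the separated molecules. On the ranking: the blind forecast that the barriers would rise in the order the endo ortho path, the exo ortho path, the endo meta path and the exo meta path stays open: the calculation does not settle it: in rising order of the barrier in electronic energy above the separated molecules at ωB97M-V/def2-TZVP//B3LYP-D3(BJ)/def2-SVP in the gas phase: the endo ortho path, 14.2 kcal/mol, and the endo meta path, 14.4 kcal/mol, and the exo meta path, 14.5 kcal/mol, and the exo ortho path, 15.1 kcal/mol, about the same.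

How wide is the whole spread? The four barriers span a range of 0.9 kcal/mol between the lowest and the highest value of the barrier in electronic energy above the separated molecules at ωB97M-V/def2-TZVP//B3LYP-D3(BJ)/def2-SVP in the gas phase in the series. For the two endo paths, the barrier in electronic energy above the separated molecules at ωB97M-V/def2-TZVP//B3LYP-D3(BJ)/def2-SVP in the gas phase of the endo meta path and that of the endo ortho path lie 0.2 kcal/mol apart, which counts as about the same.

How far have the new bonds come at each saddle point? A word on the measure: the bond orders are of Wiberg's kind, in the IAO basis and the charges are IAO charges, at B3LYP-D3(BJ)/def2-SVP. In the optimised structure of the first path, C9-C7 has covered 44% of the way to its product bond order at the transition state of the exo meta path, and C5-C6 has covered 32% of the way to its product bond order. With the termini paired the other way, C9-C6 has covered 28% of the way to its product bond order at the transition state of the endo ortho path, and C5-C7 has covered 46% of the way to its product bond order. For the endo meta path, C9-C7 has covered 44% of the way to its product bond order at the transition state of the endo meta path, and C5-C6 has covered 32% of the way to its product bond order. In the fourth path C9-C6 has covered 27% of the way to its product bond order at the transition state of the exo ortho path, and C5-C7 has covered 47% of the way to its product bond order; here C5-C7 is further along than C9-C6 at the transition state of the exo ortho path. As for the place of the saddle points, the transition state is early in all four paths.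

What do the products return? The computed values are a reaction energy of -32.6 kcal/mol in electronic energy between the separate, relaxed molecules of the two sides at ωB97M-V/def2-TZVP//B3LYP-D3(BJ)/def2-SVP in the gas phase on the exo meta path, and a reaction energy of -32.1 kcal/mol in electronic energy between the separate, relaxed molecules of the two sides at ωB97M-V/def2-TZVP//B3LYP-D3(BJ)/def2-SVP in the gas phase on the endo ortho path. The remaining two show a reaction energy of -32.7 kcal/mol in electronic energy between the separate, relaxed molecules of the two sides at ωB97M-V/def2-TZVP//B3LYP-D3(BJ)/def2-SVP in the gas phase on the endo meta path, and a reaction energy of -31.3 kcal/mol in electronic energy between the separate, relaxed molecules of the two sides at ωB97M-V/def2-TZVP//B3LYP-D3(BJ)/def2-SVP in the gas phase on the exo ortho path.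

Which path, then, can be named? The endo ortho path and the endo meta path lie too close to name a winner.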